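`C[C@@H:6]1C(=O)[NH:9][CH2:7]1`

Before any number, what has to happen to the bonds? C6-H7 forms, C7-H7 breaks, and C6-C7 breaks. The starting structure `C[C@@H:6]1C(=O)[NH:9][CH2:7]1` is a four-membered ring: C6 carries a methyl group and is joined to the carbonyl carbon, that carbon is joined to N9, N9 to C7, and C7 back to C6. In the product `C[CH2:6]C(=O)[NH+:9]=[CH-:7]` the ring is open. The former H7 now sits on C6, while C7 is left at the end of the chain, drawn with a negative formal charge and a double bond to N9, which is drawn with a positive one. The bond C7-N9 rises to a double bond.

What does the saddle point look like? Among the reacting atoms, C6, C7 and H7 form a three-membered ring there, and C7-N9, which also changes, lies outside that ring.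

A sceptic needs to know the terms of any energy that is quoted. On that point, what follows is electronic energy at B3LYP-D3(BJ)/def2-SVP in the gas phase wherever nothing else is named, with each barrier counted from the minimum at the reactant end of the path.

How high is the barrier where the geometries were optimised? The search for the saddle point yields a barrier in electronic energy above the minimum at the reactant end of the path at B3LYP-D3(BJ)/def2-SVP in the gas phase that comes to 85.7 kcal/mol. And where does the open chain lie against the ring? Between the two ends there is a reaction energy in electronic energy between the minima at the two ends of the path at B3LYP-D3(BJ)/def2-SVP in the gas phase that comes to 43.8 kcal/mol.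

Every other level is a single point on these optimised structures, the saddle point and the minima on both sides. How much of the number belongs to the level chosen?

Take the level without the D3(BJ) term. It gives a barrier in electronic energy above the minimum at the reactant end of the path at B3LYP/def2-SVP//B3LYP-D3(BJ)/def2-SVP in the gas phase that comes to 86.0 kcal/mol. In the comparison, going from B3LYP-D3(BJ)/def2-SVP to B3LYP/def2-SVP//B3LYP-D3(BJ)/def2-SVP, in electronic energy in the gas phase, moves the barrier, counted from the minimum at the reactant end of the path, by 0.3 kcal/mol, which counts as about the same. Its companion for the whole step is a reaction energy in electronic energy between the minima at the two ends of the path at B3LYP/def2-SVP//B3LYP-D3(BJ)/def2-SVP in the gas phase that comes to 43.7 kcal/mol.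

Next comes a level with another basis set as well. Here the calculation finds a barrier in electronic energy above the minimum at the reactant end of the path at M06-2X/def2-TZVP//B3LYP-D3(BJ)/def2-SVP in the gas phase that comes to 87.1 kcal/mol, and beside it a reaction energy in electronic energy between the minima at the two ends of the path at M06-2X/def2-TZVP//B3LYP-D3(BJ)/def2-SVP in the gas phase that comes to 42.3 kcal/mol. Against the geometry's own level, going from B3LYP-D3(BJ)/def2-SVP to M06-2X/def2-TZVP//B3LYP-D3(BJ)/def2-SVP, in electronic energy in the gas phase, raises the barrier, counted from the minimum at the reactant end of the path, by 1.4 kcal/mol.

What does the remaining level say of the same saddle point? It returns a barrier in electronic energy above the minimum at the reactant end of the path at ωB97M-V/def2-TZVP//B3LYP-D3(BJ)/def2-SVP in the gas phase that comes to 86.0 kcal/mol. For the step as a whole it has a reaction energy in electronic energy between the minima at the two ends of the path at ωB97M-V/def2-TZVP//B3LYP-D3(BJ)/def2-SVP in the gas phase that comes to 42.5 kcal/mol. As for the difference, going from B3LYP-D3(BJ)/def2-SVP to ωB97M-V/def2-TZVP//B3LYP-D3(BJ)/def2-SVP, in electronic energy in the gas phase, moves the barrier, counted from the minimum at the reactant end of the path, by 0.3 kcal/mol, which counts as about the same.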